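Which bonds between labelled atoms have to break, and which have to be made, in `C[C@H:2]1[CH:7]=[C:4](c2cccc(Cl)c2)[CH2:8][C:3](=O)[O:6]1>>C/[CH:2]=[CH:7]/[C:4](c1cccc(Cl)c1)=[CH2:8].O=[C:3]=[O:6]`?

The step drawn here, read from left to right, is a retro-hetero-Diels-Alder loss of carbon dioxide from a 3,6-dihydro-2-pyranone to a diene.

C8-C3 and C2-O6 break: two bonds are gone on the product side. Every pair of atoms bonded in the products is already bonded in the reactant, and what is new there is a matter of bond order. C8-C4 rises to a double bond. C2-C7 rises to a double bond. O6-C3 rises to a double bond. C4-C7 drops to a single bond.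

What is the molecule on the left? The reactant `C[C@H:2]1[CH:7]=[C:4](c2cccc(Cl)c2)[CH2:8][C:3](=O)[O:6]1` holds a six-membered ring of five carbons and one oxygen. Its atoms run C2, C7, C4, C8, C3, O6, and O6 closes back onto C2.

What sits at these atoms? C3 carries a carbonyl oxygen and, with O6, makes up the ring's ester group. C2 is a stereocentre with a methyl group and a hydrogen. C7 has one hydrogen. C4 bears a phenyl ring with chlorine at a meta position. C8 is a methylene group.

What stands on the right? The diene `[CH2:8]=[C:4](/[CH:7]=[CH:2]/C)c1cccc(Cl)c1` is an open chain running C2, C7, C4, C8, with C8 as its methylene end. The double bond between C2 and C7 is drawn trans, with the methyl group and C4 on opposite sides, and C2 is a stereocentre no longer. The second product, `O=[C:3]=[O:6]`, is carbon dioxide: C3 stands between O6 and the former carbonyl oxygen.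

One set of geometries, optimised at B3LYP-D3(BJ)/def2-SVP, serves both levels; electronic energies in the gas phase are used throughout; a reaction energy is the difference between the separate, relaxed molecules of the two sides.

This step's reaction energy is 4.3 kcal/mol at B3LYP-D3(BJ)/def2-SVP and -2.3 kcal/mol at B3LYP-D3(BJ)/def2-TZVP: a shift of -6.6 kcal/mol; the reaction energy's sign turns between the two levels.

Within the class, over 492 counted steps, the median shift is -6.4 kcal/mol and eight of ten fall between -7.1 kcal/mol and -5.9 kcal/mol; this step is among those counted and lies inside that span.

As to a further step of the class, its reaction energy at B3LYP-D3(BJ)/def2-SVP less 6.4 kcal/mol stands for the one at B3LYP-D3(BJ)/def2-TZVP, with a margin of 0.7 kcal/mol, that span's farthest reach from its median; such a margin covers the move from one level to the other and says nothing of the error left at the second.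

Applied to this step, the rule turns 4.3 kcal/mol into -2.1 kcal/mol (less 6.4 kcal/mol), where B3LYP-D3(BJ)/def2-TZVP gives -2.3 kcal/mol, a gap of 0.2 kcal/mol, inside the margin. On the same geometries ωB97M-V/def2-TZVP gives this step a reaction energy of +3.5 kcal/mol. Whether the step is uphill or downhill therefore depends on the level.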